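`Br[C:5]#[N+:9][O-:2].CC(C)OC(=O)[CH:1]=[CH2:3]>>CC(C)OC(=O)[C@@H:1]1[O:2][N:9]=[C:5](Br)[CH2:3]1`

`Br[C:5]#[N+:9][O-:2].C=CCOC(=O)[CH:1]=[CH2:3]>>C=CCOC(=O)[C@@H:1]1[O:2][N:9]=[C:5](Br)[CH2:3]1`

The two reactions shown share their class: either one, taken from left to right as drawn, is a 1,3-dipolar cycloaddition of a nitrile oxide to an alkene.

The single change between the two structures is the group on the singly bonded oxygen of the ester: an isopropyl group in the isopropyl member, an allyl group in the allyl member. On the left-hand side of each reaction stand two molecules. One is the same nitrile oxide in both, with bromine on C5, a triple bond C5-N9, a positive formal charge on N9 and a negative one on O2. The other is an ester whose double bond C3-C1 ends in the methylene carbon C3 and carries the ester group on C1. On the right-hand side of each stands one molecule, built around a five-membered ring of C1, O2, N9, C5 and C3. That side has two bonds that the left-hand side has not: C5-C3 and O2-C1. No bond between labelled atoms is gone outright. C5-N9 is a double bond on the right-hand side, C3-C1 drops to a single bond, and the formal charges on N9 and O2 are gone. On both sides the changed group is joined to the ester oxygen, that oxygen to the carbonyl carbon, and that carbon to C1. The group stands further off on each side: two atoms lie between it and C1, the nearest atom whose bonds change.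

Reaction energies are ranked with their signs, the more negative being the lower, and not ranked at 1.0 kcal/mol or less apart; structures are not part of the comparison: reactants and products are those of B3LYP-D3(BJ)/def2-SVP, and so are the harmonic frequencies; the level B3LYP-D3(BJ)/def2-SVP and the gas phase are common to the four reaction energies; one definition serves both members: right-hand side less left-hand side, taken between the separate, relaxed molecules of the two sides; each free energy is that of ideal gases at 1 atm and 298.15 K; two molecules end as one in both reactions: translation and rotation are given up for vibration, a loss of entropy that the free energy counts and the electronic energy does not.

Taken in electronic energy, the reaction energy is -47.7 kcal/mol in the isopropyl member's case and -48.8 kcal/mol in the allyl member's; the allyl member's reaction energy is the lower of the two, by 1.1 kcal/mol.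

In free energy the isopropyl member shows a reaction energy of -32.0 kcal/mol, the allyl member one of -32.1 kcal/mol; the two differ by 0.1 kcal/mol: too close to call.

Run the allyl member's reaction forwards and the isopropyl member's backwards, on paper: the energy of that exchange is the allyl member's reaction energy less the isopropyl member's.

The step from electronic energy to free energy changes the reaction energy of the isopropyl member by +15.7 kcal/mol and that of the allyl member by +16.7 kcal/mol; that takes the difference from -1.1 kcal/mol to -0.1 kcal/mol: a change of 1.0 kcal/mol.

For 865 pairs from 961 reactions of the class, by size, reaction energies shift by 17.2 kcal/mol in the median and differences change by 0.5 kcal/mol; eight in ten differences change by no more than 1.0 kcal/mol; 624 pairs can be ranked in electronic energy, and in free energy the ranking is unchanged in 553, reversed in none and lost, as too close, in 71; this pair was itself counted.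

For one more pair from the class, take the difference as it stands in electronic energy and use that value in free energy: eight pairs out of ten stay within 1.0 kcal/mol; the ranking is kept in 553 of 624 ranked pairs; the 0.5 kcal/mol of a difference compares with 17.2 kcal/mol for a reaction energy on its own: at least double; the accuracy of the harmonic treatment is not what these counts test.

In this pair the difference changes by 1.0 kcal/mol, within the rule's 1.0 kcal/mol; the ranking that can be given in electronic energy, with the allyl member lower, is too close to call in free energy.

How often such an estimate holds was counted on some computed cases of the class; for further cases it may hold less often.

With the geometries unchanged, a better level, ωB97M-V/def2-TZVP, gives electronic reaction energies of -55.2 kcal/mol for the isopropyl member and -55.6 kcal/mol for the allyl member.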